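What does the one new bond in this step cost? The step, as drawn: `O(c1c2Oc3c(c(c(cc3)[C@H](CC(C)C)O)OC)C(=O)OCc2cc(CO)[c:4]1)C[CH:5]=[CH2:3]>>[CH2:3]1[c:4]2c(cc3COC(=O)c4c(OC)c(ccc4Oc3c2OC[CH:5]1)[C@@H](O)CC(C)C)CO`. The step is an attack of an aryl radical on an allyl group that makes a six-membered ring.

What can be read off the drawing, with no energy in hand? C4 is a ring carbon with an open valence and no hydrogen. One of its ring neighbours carries the hydroxymethyl group. The other carries the oxygen of the allyl chain, and that oxygen is joined through a methylene group to C5 and on to the terminal carbon C3. Between the two drawings, C3-C4 forms, C3-C5 becomes single, and the open valence moves to C5.

Two things remain open. How far apart are C3 and C4 at the saddle point? And has the alkene bond changed there at all, or does it keep the length it has in the reactant?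

The computed structure has C3-C4 measuring 2.32 Å in the transition structure, set beside a C3-C4 separation of 1.51 Å at the product end of the path. The alkene bond needs three numbers, one for each picture: C3-C5 at 1.32 Å in the path's first minimum, C3-C5 at 1.34 Å at the saddle and C3-C5 at 1.48 Å at the product end.

A cost needs an energy, and an energy needs a stated convention. For what comes next, barriers count from the minimum on the reactant side, in gas-phase free energy (1 atm, 298 K, Grimme's treatment of low modes). The neural network potential OrbMol v2 produced the structures and energies.

How high is the step, then? The computation returns a 7.2 kcal/mol barrier. And where does the step finish, once the new bond stands? For the step as a whole, the computed figure is a reaction energy of -36.8 kcal/mol, from one end of the path to the other. One starting conformer stands behind the barrier. The potential was trained to match ωB97M-V in def2-TZVPD.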